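`CC(C)(C)[C:4](=[O:9])[N-:3][N+:2]#[C:1]c1cccc(F)c1`

Student: How much does the barrier of this ring closure depend on the level of theory?

Tutor: Start with the groups, before any energy. A phenyl ring with one fluorine sits on C1, and a tert-butyl group sits on C4. C1 is triply bonded to N2, which carries the positive charge. Next to it stands N3 with the negative charge, joined to C4, and C4 is the carbonyl carbon with O9 on it. The whole step as drawn is `CC(C)(C)[C:4](=[O:9])[N-:3][N+:2]#[C:1]c1cccc(F)c1>>CC(C)(C)[c:4]1[o:9][c:1](-c2cccc(F)c2)[n:2][n:3]1`. The chain runs C1, N2, N3, C4, O9, and its two ends are C1 and O9. The one new bond is C1-O9, so a five-membered ring closes. In the drawn product, C1-N2 drops from a triple to a double bond, N3-C4 gains double-bond character and C4-O9 drops to a single bond. The step drawn here, read from left to right, is a ring closure of an N-acyl nitrile imine to a 1,3,4-oxadiazole.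

The saddle point and the minima on both sides were optimised at B3LYP-D3(BJ)/def2-SVP, and every other level is a single point on those geometries. How high is the barrier on these structures, and how far apart do the levels stand? The level is B3LYP-D3(BJ)/def2-SVP in the gas phase, the energies are given in electronic energy and a barrier is counted from the reactant at its lowest located minimum, unless something else is named.

At the level of the geometry, the ring closure has a 6.3 kcal/mol barrier above the reactant at its lowest located minimum, in electronic energy at B3LYP-D3(BJ)/def2-SVP in the gas phase. Staying with the same functional and taking another basis set on the same geometries, the ring closure has a 4.3 kcal/mol barrier above the reactant at its lowest located minimum, in electronic energy at B3LYP-D3(BJ)/6-31G(d)//B3LYP-D3(BJ)/def2-SVP in the gas phase. A second functional with its own basis set brings an 8.2 kcal/mol barrier above the reactant at its lowest located minimum, in electronic energy at M06-2X/def2-TZVP//B3LYP-D3(BJ)/def2-SVP in the gas phase. The third functional, again with its own basis set, brings a 6.3 kcal/mol barrier above the reactant at its lowest located minimum, in electronic energy at ωB97X-D/6-311+G(d,p)//B3LYP-D3(BJ)/def2-SVP in the gas phase.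

Student: And the energy of the whole step?

Tutor: Take the levels in the same order. The closed ring and the open reactant stand at a reaction energy of -33.2 kcal/mol between the reactant and the product, each at its lowest located minimum, in electronic energy at B3LYP-D3(BJ)/def2-SVP in the gas phase. The other basis set gives a reaction energy of -37.0 kcal/mol between the reactant and the product, each at its lowest located minimum, in electronic energy at B3LYP-D3(BJ)/6-31G(d)//B3LYP-D3(BJ)/def2-SVP in the gas phase. The two remaining functionals give a reaction energy of -39.4 kcal/mol between the reactant and the product, each at its lowest located minimum, in electronic energy at M06-2X/def2-TZVP//B3LYP-D3(BJ)/def2-SVP in the gas phase and a reaction energy of -39.3 kcal/mol between the reactant and the product, each at its lowest located minimum, in electronic energy at ωB97X-D/6-311+G(d,p)//B3LYP-D3(BJ)/def2-SVP in the gas phase.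

Student: So how large is each shift in the barrier?

Tutor: Set each single point against the level of the geometry, beginning with the other basis set. With B3LYP-D3(BJ)/def2-SVP as the reference, B3LYP-D3(BJ)/6-31G(d)//B3LYP-D3(BJ)/def2-SVP gives a barrier, counted from the reactant at its lowest located minimum, that is 2.0 kcal/mol lower, in electronic energy in the gas phase. Turning to the second functional, with B3LYP-D3(BJ)/def2-SVP as the reference, M06-2X/def2-TZVP//B3LYP-D3(BJ)/def2-SVP gives a barrier, counted from the reactant at its lowest located minimum, that is 1.9 kcal/mol higher, in electronic energy in the gas phase. For the third functional, from B3LYP-D3(BJ)/def2-SVP to ωB97X-D/6-311+G(d,p)//B3LYP-D3(BJ)/def2-SVP the barrier, counted from the reactant at its lowest located minimum, moves by 0.0 kcal/mol: the two values count as about the same; both barriers are in electronic energy in the gas phase.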